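The question is how high the barrier of the step below stands and what each quoted figure counts.

In `O=[C:4]1[CH2:9][CH:5]=[C:1](c2ncco2)[CH2:2][O:8]1`, C1 carries the oxazole ring and C5 is its double-bond partner. C4 bears the carbonyl oxygen and is bonded to the ring oxygen O8. C2 is the methylene group on O8, and C9 is the methylene group between C4 and C5. The ring as drawn has six members.

As drawn, the reaction is `O=[C:4]1[CH2:9][CH:5]=[C:1](c2ncco2)[CH2:2][O:8]1>>O=[C:4]=[O:8].c1coc([C:1]([CH:5]=[CH2:9])=[CH2:2])n1`.

The step drawn here, read from left to right, is a retro-hetero-Diels-Alder loss of carbon dioxide from a 3,6-dihydro-2-pyranone to a diene.

C9-C4 and C2-O8 break. C9-C5, C1-C2 and O8-C4 each rise to a double bond, and C5-C1 drops to a single bond.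

The forecaster pictured the ring falling apart in one concerted event. It reasoned that carbon dioxide gains nothing from being bound. It expected the new carbonyl bond and the conjugation of the diene with the oxazole ring to help the loss. It expected the two lost single bonds and the lost stabilisation of the ester to count against it. It concluded that the products should lie below the reactant. The forecaster reasoned that the climb would be costly because both breaking bonds would have to stretch while the new pi bonds were only partly formed. It expected the oxazole ring on C1 to ease the climb somewhat.

For every figure below, the level is ωB97M-V/def2-TZVP//B3LYP-D3(BJ)/def2-SVP in the gas phase and the energies are given in electronic energy, unless something else is named; a barrier is counted from the reactant at its lowest located minimum.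

The saddle point stands at a 46.9 kcal/mol barrier in electronic energy above the reactant at its lowest located minimum at ωB97M-V/def2-TZVP//B3LYP-D3(BJ)/def2-SVP in the gas phase.

The blind forecast of 43.0 kcal/mol for the barrier in electronic energy above the reactant at its lowest located minimum at ωB97M-V/def2-TZVP//B3LYP-D3(BJ)/def2-SVP in the gas phase came out 3.9 kcal/mol too low.

The first correction brings a 44.4 kcal/mol barrier in electronic energy with zero-point energy above the reactant at its lowest located minimum at ωB97M-V/def2-TZVP//B3LYP-D3(BJ)/def2-SVP in the gas phase. Thermal terms then give a 44.5 kcal/mol barrier in enthalpy above the reactant at its lowest located minimum at ωB97M-V/def2-TZVP//B3LYP-D3(BJ)/def2-SVP in the gas phase. Next comes a 44.7 kcal/mol barrier in free energy (harmonic, 1 atm) above the reactant at its lowest located minimum at ωB97M-V/def2-TZVP//B3LYP-D3(BJ)/def2-SVP in the gas phase. With the treatment of the low modes, the figure is a 44.5 kcal/mol barrier in free energy (low modes after Grimme, 1 atm) above the reactant at its lowest located minimum at ωB97M-V/def2-TZVP//B3LYP-D3(BJ)/def2-SVP in the gas phase.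

The standard state of a free energy names the pressure or concentration to which every species is referred. Changing that reference gives a 44.7 kcal/mol barrier in free energy (harmonic, 1 M) above the reactant at its lowest located minimum at ωB97M-V/def2-TZVP//B3LYP-D3(BJ)/def2-SVP in the gas phase and a 44.5 kcal/mol barrier in free energy (low modes after Grimme, 1 M) above the reactant at its lowest located minimum at ωB97M-V/def2-TZVP//B3LYP-D3(BJ)/def2-SVP in the gas phase.

The minimum that the path reaches on the reactant side is a starting point of its own. From there the calculation has a 45.6 kcal/mol barrier in electronic energy above the minimum at the reactant end of the path at ωB97M-V/def2-TZVP//B3LYP-D3(BJ)/def2-SVP in the gas phase.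

Now to where the step leads. The path ends with a reaction energy of -0.1 kcal/mol in electronic energy between the minima at the two ends of the path at ωB97M-V/def2-TZVP//B3LYP-D3(BJ)/def2-SVP in the gas phase. A second level gives a reaction energy of -0.1 kcal/mol in electronic energy between the minima at the two ends of the path at B3LYP-D3(BJ)/def2-SVP in the gas phase. The last figure is a reaction energy of 4.2 kcal/mol in electronic energy between the separate, relaxed molecules of the two sides at ωB97M-V/def2-TZVP//B3LYP-D3(BJ)/def2-SVP in the gas phase.

The blind forecast of -12.0 kcal/mol for the reaction energy in electronic energy between the separate, relaxed molecules of the two sides at ωB97M-V/def2-TZVP//B3LYP-D3(BJ)/def2-SVP in the gas phase came out 16.2 kcal/mol too low.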